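On seeing `C[C:1](C)=[CH2:6].C=C[CH:8]([OH:2])[CH:7]=O>>C=C[CH:8]=[O:2].C[C:1](C)([CH:7]=O)[CH3:6]`, the forecaster pictured a single motion around a ring of six atoms.

Partner A is `C=C[CH:8]([OH:2])[CH:7]=O`, which bears O2, H2, C7 and C8, and partner B is `[CH2:6]=[C:1](C)C`, which bears C1 and C6. C8 carries the hydroxyl oxygen O2, the vinyl group and the formyl carbon C7, and H2 is bonded to O2. C1 bears two methyl groups, and C6 is the methylene end of the double bond. To reach the products, C7-C8 and H2-O2 break while C1-C7 and C6-H2 form. C8-O2 rises to a double bond, and C1-C6 drops to a single bond.

How high should the climb be? The forecaster reasoned that two strong sigma bonds must be broken to a large extent before the new bonds can pay for them. It concluded that the barrier should be of the kind found for neutral pericyclic transfers of heavy groups. It expected the two methyl groups on C1 to add to that barrier.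

What should the two carbon-carbon bonds look like at the saddle point? The forecaster expected the methyl groups to push the forming C1-C7 bond out to a long distance. It expected the breaking C7-C8 bond to be well stretched by then.

Where should the saddle point lie? The forecaster judged that the gain from the new conjugated carbonyl should be offset by the lost alkene pi bond. It expected a transition state near the middle of the path.

Now the calculation, and the energy comes first. Unless something else is named, an energy here is an electronic energy at ωB97M-V/def2-TZVP on geometries from B3LYP-D3(BJ)/def2-SVP in the gas phase, and a barrier is counted from the complex of the two partners. The climb comes out as a barrier of 65.8 kcal/mol in electronic energy above the complex of the two partners at ωB97M-V/def2-TZVP//B3LYP-D3(BJ)/def2-SVP in the gas phase. The blind forecast of 40.0 kcal/mol for the barrier in electronic energy above the complex of the two partners at ωB97M-V/def2-TZVP//B3LYP-D3(BJ)/def2-SVP in the gas phase lies 25.8 kcal/mol under the calculated value.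

The whole step comes to a -15.9 kcal/mol reaction energy in electronic energy between the minima at the two ends of the path at ωB97M-V/def2-TZVP//B3LYP-D3(BJ)/def2-SVP in the gas phase, and the path runs in one stage. At this level, the step is more downhill than the forecaster's balance of the new carbonyl against the lost alkene pi bond suggested.

Next comes the forming carbon-carbon bond. The optimised path ends with a C1-C7 distance of 1.52 Å at the product end of the path and passes through a C1-C7 distance of 2.15 Å at the transition state on its way there. The forecast of 2.20 Å for C1-C7 is 0.05 Å longer than the calculated value and counts as a hit.

What of the carbon-carbon bond that is cut? The path opens with a C7-C8 distance of 1.53 Å at the reactant end of the path and then stands at a C7-C8 distance of 1.90 Å at the transition state. The forecast of 2.10 Å for C7-C8 is 0.20 Å longer than the calculated value.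

The hydrogen crosses between oxygen and carbon. On the oxygen side the path opens with an H2-O2 distance of 0.97 Å at the reactant end of the path and reaches an H2-O2 distance of 1.36 Å at the transition state. On the carbon side it passes a C6-H2 distance of 1.23 Å and closes with a C6-H2 distance of 1.10 Å at the product end of the path.

How much charge crosses between the partners? The charges are IAO charges and the bond orders are of Wiberg's kind, in the IAO basis, at B3LYP-D3(BJ)/def2-SVP. In the computed structure, partner B has given up 0.08 e of charge at the transition state, and partner A has taken up 0.08 e of charge at the transition state. The oxygen that gives up the hydrogen carries a charge of -0.54 e on O2 at the reactant end of the path and a charge of -0.45 e on O2 at the transition state. The hydrogen itself carries a charge of 0.33 e on H2 at the reactant end of the path and a charge of 0.23 e on H2 at the transition state.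

How far has each bond come? The bond order of C7-C8 at the transition state, 0.50, is larger than that of H2-O2, 0.30, and the bond order of C1-C7 at the transition state, 0.36, is smaller than that of C6-H2, 0.59. Between the atoms that stay linked, the calculation shows a C8-O2 bond order of 1.34 at the transition state and a C1-C6 bond order of 1.25.

For the two bonds to hydrogen, H2-O2 has covered 64% of the way to its product bond order, and C6-H2 has covered 60% of the way to its product bond order. For the two carbon-carbon bonds, C7-C8 has covered 47% of the way to its product bond order, and C1-C7 has covered 37% of the way to its product bond order. Across the ring, the four forming and breaking bonds have made 52% of their change in bond order on average, with a synchronicity of 0.87 at the transition state.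

As for the place of the saddle point on the path, the blind forecast that the transition state would be central holds: the saddle point is central.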